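`C[C@@H:8]1[CH:3]=[C:4](C(F)(F)F)[CH2:1][N:7]=[N:9]1>>C/[CH:8]=[CH:3]/[C:4](C(F)(F)F)=[CH2:1].[N:7]#[N:9]`

`C[C:4]1=[CH:3][C@@H:8](C)[N:9]=[N:7][CH2:1]1>>C[C:4](/[CH:3]=[CH:8]/C)=[CH2:1].[N:9]#[N:7]`

As drawn, from left to right, either reaction is a retro-Diels-Alder loss of dinitrogen from a 3,6-dihydropyridazine to a diene.

The single change between the two structures stands on C4: the trifluoromethyl member carries a trifluoromethyl group there, and the methyl member carries a methyl group. Everything else in the drawing is the same for both. Each reactant is a ring of six atoms, four of them carbon and two nitrogen. Going round it, the atoms are C8, C3, C4, C1, N7 and N9. C8 is a stereocentre with a methyl group and one hydrogen, C1 is a methylene carbon, C3-C4 is the ring's carbon-carbon double bond and N7-N9 its nitrogen-nitrogen double bond. Two bonds break, C8-N9 and C1-N7, and none forms. N7-N9 rises to a triple bond and leaves as dinitrogen. C3-C4 drops to a single bond, while C8-C3 and C4-C1 each rise to a double bond. The varied group therefore sits on neither end of a breaking bond: C4 is next to C1, which is one end of C1-N7, and two bonds away from C8. C4 itself stands in C3-C4 and C4-C1, the two bonds whose orders change at that atom. The organic product is an open-chain diene with the carbon chain C8, C3, C4, C1: C1 is a terminal methylene, C8 keeps its methyl group, the C8-C3 double bond is drawn trans, and the varied group stays on C4.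

All barriers here come from one level, B3LYP-D3(BJ)/def2-SVP, in the gas phase; for either member a barrier is the height above the reactant at its lowest located minimum; which barrier is the lower is said only for gaps over 1.0 kcal/mol; each structure is optimised at B3LYP-D3(BJ)/def2-SVP, and the harmonic frequencies are computed on it at the same level; a free energy here means 298.15 K and an ideal gas at 1 atm for every molecule. In electronic energy one finds a barrier of 8.7 kcal/mol for the trifluoromethyl member and of 9.8 kcal/mol for the methyl member, a gap of 1.1 kcal/mol with the trifluoromethyl member as the lower. For the trifluoromethyl member the barrier in free energy is 6.4 kcal/mol, for the methyl member it is 7.6 kcal/mol: the two lie 1.2 kcal/mol apart, and the trifluoromethyl member has the lower barrier. With the change of the kind of energy the trifluoromethyl member's barrier moves by -2.3 kcal/mol and the methyl member's by -2.2 kcal/mol; the methyl member's barrier less the trifluoromethyl member's makes a gap of +1.1 kcal/mol before the change and of +1.2 kcal/mol after, a move of 0.1 kcal/mol. For the 315 pairs counted in this class, which 253 reactions make up, barriers move by 1.8 kcal/mol in the median, gaps by 0.4 kcal/mol, each taken without its sign; in eight of ten pairs the gap moves by 0.7 kcal/mol at most; 144 of the pairs have a gap that is called in electronic energy: in free energy the order is kept in 120 of these, turned round in none and too close to call in 24; the count takes in this pair too. Should a further pair of this class come up, the gap in free energy is estimated as the gap in electronic energy, plus or minus 0.7 kcal/mol in eight cases of ten; the barriers themselves move at least twice as far: 1.8 kcal/mol in the median against 0.4 kcal/mol; the 0.7 kcal/mol comes from the spread of the gaps' moves and says nothing of the error of the harmonic treatment. This pair's own move of the gap, 0.1 kcal/mol, lies within the 0.7 kcal/mol that covers eight cases of ten; the trifluoromethyl member has the lower barrier in electronic energy and in free energy alike: the order holds.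

How often such an estimate holds was counted on some computed cases of the class; for further cases it may hold less often.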